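Start with what you can read off the drawing: `C[Se@@:6](=[O:3])[CH2:8][CH:2](c1ccco1)c1ccco1>>C[Se:6][OH:3].c1coc([C:2](c2ccco2)=[CH2:8])c1`. Se6 carries a methyl group, the oxygen O3 and the methylene carbon C8. C8 is bonded to C2, which carries two furan rings and H2. Which bonds must change? The H2-O3 bond forms, H2-C2 breaks, C8-Se6 breaks, Se6-O3 drops to a single bond and C2-C8 rises to a double bond. As drawn, from left to right, this step is a selenoxide syn elimination.

What would you forecast from these structures alone? The forecaster reasoned that the carbon-selenium bond is weak and that the oxygen is a strong base held close to H2. It reasoned that the two furan rings should conjugate with the developing double bond and ease the transfer of H2. The forecaster expected a barrier somewhat under that of a plain alkyl selenoxide. The forecaster argued that weak bonding to selenium is traded for a strong oxygen-hydrogen bond and a conjugated carbon-carbon pi bond. The step should therefore run clearly downhill.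

Now let us turn to the calculation. The level is ωB97M-V/def2-TZVP//B3LYP-D3(BJ)/def2-SVP in the gas phase, the energies are given in electronic energy and a barrier is counted from the reactant at its lowest located minimum, unless something else is named. How high is the climb? The calculation gives a barrier of 19.6 kcal/mol at ωB97M-V/def2-TZVP//B3LYP-D3(BJ)/def2-SVP in the gas phase, in electronic energy, above the reactant at its lowest located minimum. On the height of the saddle point, the blind forecast of 19.0 kcal/mol for the barrier in electronic energy above the reactant at its lowest located minimum at ωB97M-V/def2-TZVP//B3LYP-D3(BJ)/def2-SVP in the gas phase was 0.6 kcal/mol too low, which counts as a hit.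

What do other levels make of the same saddle point? On the geometries optimised at B3LYP-D3(BJ)/def2-SVP, the saddle point's and those of the minima on both sides, the barrier in electronic energy above the reactant at its lowest located minimum in the gas phase comes to 12.1 kcal/mol at B3LYP-D3(BJ)/def2-SVP, 15.8 kcal/mol at B3LYP-D3(BJ)/def2-TZVP, 18.5 kcal/mol at M06-2X/def2-TZVP, 16.8 kcal/mol at ωB97X-D/def2-SVP and 19.6 kcal/mol at ωB97M-V/def2-TZVP. How far does each one move the barrier from the value at the level of the geometries? Set against B3LYP-D3(BJ)/def2-SVP, B3LYP-D3(BJ)/def2-TZVP//B3LYP-D3(BJ)/def2-SVP raises the barrier, counted from the reactant at its lowest located minimum, by 3.7 kcal/mol; both barriers are in electronic energy in the gas phase. Next, set against B3LYP-D3(BJ)/def2-SVP, M06-2X/def2-TZVP//B3LYP-D3(BJ)/def2-SVP raises the barrier, counted from the reactant at its lowest located minimum, by 6.4 kcal/mol; both barriers are in electronic energy in the gas phase. For the third comparison, set against B3LYP-D3(BJ)/def2-SVP, ωB97X-D/def2-SVP//B3LYP-D3(BJ)/def2-SVP raises the barrier, counted from the reactant at its lowest located minimum, by 4.7 kcal/mol; both barriers are in electronic energy in the gas phase.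

Where does the step lead? The path ends on a -8.6 kcal/mol reaction energy at ωB97M-V/def2-TZVP//B3LYP-D3(BJ)/def2-SVP in the gas phase, in electronic energy, between the minima at the two ends of the path. The calculation also has a -14.6 kcal/mol reaction energy at B3LYP-D3(BJ)/def2-SVP in the gas phase, in electronic energy, between the minima at the two ends of the path. Next comes a -3.1 kcal/mol reaction energy at ωB97M-V/def2-TZVP//B3LYP-D3(BJ)/def2-SVP in the gas phase, in electronic energy, between the separate, relaxed molecules of the two sides. The blind forecast of -9.0 kcal/mol for the reaction energy in electronic energy between the separate, relaxed molecules of the two sides at ωB97M-V/def2-TZVP//B3LYP-D3(BJ)/def2-SVP in the gas phase was 5.9 kcal/mol too low.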